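In `O=[C:3]([N:5]=[N+:7]=[N-:9])[c:1]1ccccc1C(F)F>>[N:9]#[N:7].O=[C:3]=[N:5][c:1]1ccccc1C(F)F`, the ring carbon C1 bears the carbonyl carbon C3, and the ring carbon next to C1 bears a difluoromethyl group. C3 bears an oxygen and the azide group, which is attached through N5. The step drawn here, read from left to right, is a Curtius rearrangement.

What does each reacting atom hold in the reactant `[N-:9]=[N+:7]=[N:5][C:3](=O)[c:1]1ccccc1C(F)F`? C1 is one of the six carbons of the benzene ring and has C3 as its substituent. C3 has three neighbours: C1, the oxygen and N5. N5 is singly bonded to C3 and doubly bonded to N7. N7 carries a formal positive charge and is doubly bonded to N9, the end of the chain, which carries a formal negative charge.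

Which bonds are lost? Two bonds break. C1-C3 breaks, so the carbonyl carbon is parted from the ring. N5-N7 breaks, so the azide chain is cut between its first two atoms.

Which bond is new? One bond forms: C1-N5, a new bond between the ring and the nitrogen.

Which bonds keep their atoms but change in order? C3-N5 rises to a double bond. N7-N9 rises to a triple bond.

What stays as drawn? The benzene ring neither opens nor closes, the difluoromethyl group keeps its place beside C1, and the oxygen stays doubly bonded to C3.

What is new in the products? The ring now bears an isocyanate group through nitrogen, as in `O=[C:3]=[N:5][c:1]1ccccc1C(F)F`, and C3 bears two double bonds. N7 and N9 depart as `N#N`, with no formal charges left.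

Electronic energies in the gas phase, barriers from the reactant at its lowest located minimum; both levels on geometries from B3LYP-D3(BJ)/def2-SVP. At B3LYP-D3(BJ)/def2-SVP this step's barrier is 38.7 kcal/mol, at B3LYP-D3(BJ)/def2-TZVP 32.6 kcal/mol: a move by -6.1 kcal/mol. The 203 steps of its class computed alike show -5.7 kcal/mol in the median for that change, eight of ten between -6.8 kcal/mol and -5.2 kcal/mol: this step lies inside that span. For a next step of this class computed alike: add the class's median to the barrier at B3LYP-D3(BJ)/def2-SVP and allow for 1.1 kcal/mol: so near the sum came to the barrier at B3LYP-D3(BJ)/def2-TZVP in eight of ten or more of these steps. For this step too the sum came within the allowance: 33.0 kcal/mol, 0.4 kcal/mol from its barrier at B3LYP-D3(BJ)/def2-TZVP.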